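How large is the barrier? I turn to the drawing. `Cc1c(C)[nH]c(n1)-c1cc[cH:10][c:9](-[c:2]2[c:5]([CH3:4])ccc[c:8]2[CH3:3])[c:6]1[O:7]C` Two six-membered aromatic rings meet at C9-C2, and that bond is the moving part. No bond forms or breaks along the way, and I see the same drawing at both ends. The motion is a turn around the bond that joins two aromatic rings, through the flat form. Around C9-C2, C5 bears a methyl group, C8 bears a methyl group, C6 bears a methoxy group and C10 bears a hydrogen. The carbon beside C6 carries a five-membered ring with two nitrogens and two methyl groups. At the top C6 faces C8 and C10 faces C5. One ring is symmetric about the axis in the drawing, so a turn in the opposite sense brings equivalent atoms together; it was not computed.

The forecaster counted the groups flanking the axis and took the rings to sit almost at right angles at the start, a little off that angle because the two sides of the ring were unequal. It saw no conjugation worth keeping against such crowding. Passing through the plane forced a pair of contacts at once, and it judged the oxygen against the methyl on C8 to be the costly one, though oxygen's smaller size kept the barrier below that of a methyl in the same place. The methoxy could not lean away, it reasoned, because the neighbouring carbon with the imidazole held C6 in place and pushed the methoxy methyl out of the ring plane, leaving the oxygen pressed toward the axis. At the flat transition state it expected the central bond to stretch, the exocyclic bonds to splay and the rings to bow, and it thought these relaxations would soften the barrier considerably. The methyl on C5 brushing past H10 added a further cost, while the imidazole contributed little else. On those grounds it committed to a moderate barrier and a starting twist just short of a right angle.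

Now I open the calculation. The energies and structures were taken from a neural network potential, OrbMol v2. I follow the rings first. The angle between the two ring planes goes from about 70° at the outset to 9° at the top and to about 70° at the finish. At the top the dihedral angle C6-C9-C2-C5 comes to 177°. Next I look at the bond itself. C9-C2 reads 1.52 Å at the top, against 1.49 Å at the outset and 1.49 Å at the finish. Then I read the angle at C9. At the top the angle C10-C9-C2 comes to 118°; it is 121° at the outset and 121° at the finish. I want the contacts now, one on each side. Where C6 passes C8, O7···H3 closes to 2.29 Å at the top. Where C10 passes C5, the nearest approach is H10···H4 at 1.94 Å. I hold the forecast against the geometry. The guess for the twist at the start, 87°, lay about 17° too wide. Now I come back to my opening question. Barriers start from the first minimum, in gas-phase electronic energy. The path crosses a saddle point 33.6 kcal/mol above the start. The barrier belongs to one initial conformer. I set the forecast beside that figure. For the barrier the forecast stood at 19.0 kcal/mol, 14.6 kcal/mol too low. Last, I compare the two ends of the path. End minus start comes to 0.0 kcal/mol, and the two count as level. One note stays with these figures. The potential was fitted to ωB97M-V/def2-TZVPD.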